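Here is the step I have to think through: `COc1ccc([C:3]2=[CH:2][C@H:6](C)[S:8](=O)(=O)[CH2:5]2)cc1>>COc1ccc([C:3](/[CH:2]=[CH:6]\C)=[CH2:5])cc1.O=[S:8]=O`.

Two bonds have to break: C6-S8 and C5-S8. No atom pair gets a new bond. Three bonds change their order. C6-C2 rises to a double bond. C3-C5 rises to a double bond. C2-C3 drops to a single bond.

Now I read the left side. The ring holds five atoms: C3, C2, C6, S8 and C5. S8 carries two oxygens. C6 carries a methyl group and a hydrogen. C3 carries the aryl ring with its methoxy group. C5 is a methylene group between C3 and S8. On the right side, S8 stands apart with its two oxygens. The chain C5, C3, C2, C6 remains as an open carbon chain. The step drawn here, read from left to right, is a cheletropic loss of sulfur dioxide from a 3-sulfolene to a diene.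

I need to fix the geometries. The saddle point and the minima on both sides were optimised at B3LYP-D3(BJ)/def2-SVP in the gas phase. The other four levels are single points on those geometries. Two questions are open. What does going to each of those four levels do to the barrier? And what reaction energy does each level give?

What follows is electronic energy at B3LYP-D3(BJ)/def2-SVP in the gas phase wherever nothing else is named, with each barrier counted from the reactant at its lowest located minimum.

I start with the one level that shares its basis set with the geometry's own. In electronic energy in the gas phase, the change from B3LYP-D3(BJ)/def2-SVP to ωB97X-D/def2-SVP//B3LYP-D3(BJ)/def2-SVP raises the barrier, counted from the reactant at its lowest located minimum, by 9.2 kcal/mol. Now I keep that density functional and swap the basis set. In electronic energy in the gas phase, the change from B3LYP-D3(BJ)/def2-SVP to ωB97X-D/def2-TZVP//B3LYP-D3(BJ)/def2-SVP raises the barrier, counted from the reactant at its lowest located minimum, by 14.4 kcal/mol. I swap the basis set once again. In electronic energy in the gas phase, the change from B3LYP-D3(BJ)/def2-SVP to ωB97X-D/6-311+G(d,p)//B3LYP-D3(BJ)/def2-SVP raises the barrier, counted from the reactant at its lowest located minimum, by 9.6 kcal/mol. My last move is to a different density functional. In electronic energy in the gas phase, the change from B3LYP-D3(BJ)/def2-SVP to M06-2X/6-31G(d)//B3LYP-D3(BJ)/def2-SVP raises the barrier, counted from the reactant at its lowest located minimum, by 10.8 kcal/mol.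

Those are the shifts. Now I want the barriers themselves, in the same order of levels. My starting point is the geometry's own level. The calculation gives a barrier of 24.0 kcal/mol in electronic energy above the reactant at its lowest located minimum at B3LYP-D3(BJ)/def2-SVP in the gas phase. Next comes a barrier of 33.3 kcal/mol in electronic energy above the reactant at its lowest located minimum at ωB97X-D/def2-SVP//B3LYP-D3(BJ)/def2-SVP in the gas phase. Then I have a barrier of 38.4 kcal/mol in electronic energy above the reactant at its lowest located minimum at ωB97X-D/def2-TZVP//B3LYP-D3(BJ)/def2-SVP in the gas phase. After that stands a barrier of 33.7 kcal/mol in electronic energy above the reactant at its lowest located minimum at ωB97X-D/6-311+G(d,p)//B3LYP-D3(BJ)/def2-SVP in the gas phase. I close this list with a barrier of 34.9 kcal/mol in electronic energy above the reactant at its lowest located minimum at M06-2X/6-31G(d)//B3LYP-D3(BJ)/def2-SVP in the gas phase.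

One question remains: the energy between the two sides of the step. I take the levels in the same order again. I begin with a reaction energy of 13.2 kcal/mol in electronic energy between the separate, relaxed molecules of the two sides at B3LYP-D3(BJ)/def2-SVP in the gas phase. Next comes a reaction energy of 16.6 kcal/mol in electronic energy between the separate, relaxed molecules of the two sides at ωB97X-D/def2-SVP//B3LYP-D3(BJ)/def2-SVP in the gas phase. Then I have a reaction energy of 20.8 kcal/mol in electronic energy between the separate, relaxed molecules of the two sides at ωB97X-D/def2-TZVP//B3LYP-D3(BJ)/def2-SVP in the gas phase. After that stands a reaction energy of 16.1 kcal/mol in electronic energy between the separate, relaxed molecules of the two sides at ωB97X-D/6-311+G(d,p)//B3LYP-D3(BJ)/def2-SVP in the gas phase. I finish with a reaction energy of 20.2 kcal/mol in electronic energy between the separate, relaxed molecules of the two sides at M06-2X/6-31G(d)//B3LYP-D3(BJ)/def2-SVP in the gas phase.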